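On the board we have two molecules before anything changes: an alkene whose double bond carries two methyl groups at one end and a methylene at the other, and a three-membered ring of carbon, oxygen and nitrogen, with one hydroxyl group on the ring carbon and another on the nitrogen.

`C[C:5](C)=[CH2:3].ON1[O:2][CH:4]1[OH:1]>>C[C:5](C)([O:2]N(O)[CH:4]=[O:1])[CH3:3]`

Two bonds form, C3-H1 and C5-O2, and two bonds break, O1-H1 and C4-O2, and the reacting atoms make a ring of six at the transition state. As for where the path starts, at the reactant end of the path the two partners lie side by side in one complex.

The IAO charges on the named atoms, at B3LYP-D3(BJ)/def2-SVP, in e, each at the reactant end of the path, at the transition state and at the product end: H1 0.34, 0.26, 0.15; O1 -0.49, -0.53, -0.41; C4 0.38, 0.37, 0.31; O2 -0.38, -0.41, -0.30; C5 0.06, 0.28, 0.25; C3 -0.34, -0.45, -0.40.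

C3 is the methylene end of the alkene, the carbon that ends up as a methyl group with H1 on it, and on the way to the transition state C3 has become more negative by 0.11 e: the largest such shift among the named atoms. Its neighbour C5 is the alkene carbon with the two methyl groups, the one that becomes the central carbon of the tert-butyl group bound to O2, and among the named atoms C5 has become more positive by 0.22 e on the way to the transition state, more than any other. Of the whole shift in charge on the named atoms about half lies before the transition state.

Again reactant end, transition state, product end of the path: the Wiberg orders (IAO basis, at B3LYP-D3(BJ)/def2-SVP) of the bonds that change: C3-H1 0.04, 0.57, 0.95; C5-O2 0.00, 0.24, 0.88; O1-H1 0.79, 0.27, 0.00; C4-O2 0.92, 0.63, 0.03; C4-O1 1.08, 1.41, 1.83; C5-C3 1.86, 1.29, 1.00.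

O1-H1 is the hydroxyl bond on the ring carbon, and C5-O2 joins the ring oxygen to the substituted alkene carbon; at the transition state O1-H1, which breaks, has gone through 66% of its change in bond order, the most among the bonds that form or break, and C5-O2, which forms, through 27%, the least. The Wiberg orders of an atom's own changing bonds, summed at the reactant end of the path, then at the transition state, then at the product end: C3 (C3-H1 and C5-C3): 1.90, 1.86, 1.95, with less than 0.10 between the three; C5 (C5-O2 and C5-C3): 1.86, 1.53, 1.88, with its lowest value at the transition state.

For the six-membered arrangement around H1, the calculation gives a barrier in electronic energy above the separated molecules at ωB97M-V/def2-TZVP//B3LYP-D3(BJ)/def2-SVP in the gas phase that comes to 34.5 kcal/mol.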